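The forecaster looked at `C1C[C:7](=[CH2:2])[C:3]1=[CH2:8].c1coc(C[CH:6]=[O:9])c1>>c1coc(C[C@H:6]2[CH2:8][C:3]3=[C:7](CC3)[CH2:2][O:9]2)c1` and thought the aldehyde should be the weak side of the pairing.

What is drawn here? The step drawn here, read from left to right, is a hetero-Diels-Alder reaction of a diene with a heterodienophile. Partner A is `[CH2:8]=[C:3]1CC[C:7]1=[CH2:2]`, which bears C2, C3, C7 and C8, and partner B is `[O:9]=[CH:6]Cc1ccco1`, which bears C6 and O9. In partner A, C2 is double-bonded to C7 and C8 is double-bonded to C3, and C7 and C3 are neighbours in a four-membered ring. In partner B, C6 is the aldehyde carbon and O9 is its oxygen, and a methylene group joins C6 to a furan ring. Two bonds form, C8-C6 and C2-O9. They close a ring of six atoms: C2, C7, C3, C8, C6 and O9. In the product C3-C7 rises to a double bond inside the four-membered ring. C8-C3 and C7-C2 each drop to a single bond, and C6-O9 drops to a single bond as well. The path studied here is the endo one.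

How high should the climb be? The forecaster argued that an aldehyde with only an alkyl substituent would be an unactivated dienophile. It expected a poor orbital match with a hydrocarbon diene. It thought that this match should raise the barrier. A diene locked s-cis by its four-membered ring should pay no conformational penalty, and the forecaster reasoned that this would help. Turning the cyclobutane into a cyclobutene was thought to add a cost already felt at the transition state. The furan ring should sit too remote from the reacting atoms to change the energy. The forecaster concluded with a single figure for the barrier.

What should the saddle point look like? Carbonyl partners were thought to give markedly asynchronous transition states. The forecaster reasoned that the nucleophilic diene end would attack the electrophilic carbonyl carbon first. It expected C8-C6 to be well on its way and C2-O9 to trail, and it guessed a length for each. The forecaster pictured both bonds partly formed and the transition state central.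

How high is the climb in the calculation? Unless the sentence names something else, read every energy as electronic energy at ωB97M-V/def2-TZVP on geometries from B3LYP-D3(BJ)/def2-SVP in the gas phase and every barrier as measured from the separated molecules. The bill opens with 26.2 kcal/mol of electronic energy to distort partner A into its transition-state shape at B3LYP-D3(BJ)/def2-SVP in the gas phase. Next comes 18.5 kcal/mol of electronic energy to distort partner B into its transition-state shape at B3LYP-D3(BJ)/def2-SVP in the gas phase. Against this bill stands an electronic interaction energy of -27.0 kcal/mol between the two distorted partners at the transition state at B3LYP-D3(BJ)/def2-SVP in the gas phase. The 26.2 kcal/mol of electronic energy to distort partner A, the 18.5 kcal/mol of electronic energy to distort partner B and the electronic interaction energy of -27.0 kcal/mol between them add up to the barrier of 17.7 kcal/mol in electronic energy above the separated molecules at B3LYP-D3(BJ)/def2-SVP in the gas phase. The calculation's main answer for the climb is a 23.2 kcal/mol barrier at ωB97M-V/def2-TZVP//B3LYP-D3(BJ)/def2-SVP in the gas phase, in electronic energy, above the separated molecules. The blind forecast of 26.0 kcal/mol for the barrier in electronic energy above the separated molecules at ωB97M-V/def2-TZVP//B3LYP-D3(BJ)/def2-SVP in the gas phase was 2.8 kcal/mol too high.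

What lies at the far end of the path? There stands a reaction energy of -24.2 kcal/mol at ωB97M-V/def2-TZVP//B3LYP-D3(BJ)/def2-SVP in the gas phase, in electronic energy, between the separate, relaxed molecules of the two sides.

How long are the two new bonds at the saddle point? For the carbon-carbon bond the calculation has C8-C6 measuring 1.55 Å at the product end of the path and C8-C6 measuring 1.98 Å at the transition state. The forecast of 2.05 Å for C8-C6 was 0.07 Å too long, which counts as a hit. The carbon-oxygen bond comes with C2-O9 measuring 1.42 Å at the product end of the path and C2-O9 measuring 2.06 Å at the transition state. The forecast of 2.35 Å for C2-O9 was 0.29 Å too long.

What happens to the electrons on the way to the saddle point? Charges are IAO charges and bond orders are Wiberg bond orders in the IAO basis, at B3LYP-D3(BJ)/def2-SVP. Between the frontier orbitals, the gap from the HOMO of partner A to the LUMO of partner B at B3LYP-D3(BJ)/def2-SVP, 5.3 eV, and the gap from the HOMO of partner B to the LUMO of partner A at B3LYP-D3(BJ)/def2-SVP, 5.3 eV, are about the same. Across the pair, partner A has given up 0.23 e of charge at the transition state and partner B has taken up 0.23 e of charge at the transition state. The methylene end that meets the oxygen comes with -0.31 e on C2 at the reactant end of the path and then -0.14 e on C2 at the transition state. The aldehyde oxygen comes with -0.38 e on O9 at the reactant end of the path and then -0.47 e on O9 at the transition state. The aldehyde carbon comes with 0.28 e on C6 at the reactant end of the path and then 0.17 e on C6 at the transition state.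

How far have the bonds come? The bond order of C8-C6 at the transition state, 0.52, is larger than that of C2-O9, 0.35. The old framework of partner A shows a bond order of 1.36 for C3-C7 at the transition state, a bond order of 1.35 for C8-C3 and a bond order of 1.47 for C7-C2. The aldehyde bond shows a bond order of 1.42 for C6-O9. C8-C6 has made 53% of its change in bond order, and C2-O9 has made 36% of its change in bond order. C8-C6 is further along than C2-O9 at the transition state. On average the two forming bonds stand at 44% of their change in bond order at the transition state. Along the path the bonds change in one stage. The blind forecast that the transition state would be central holds: the saddle point is central.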